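`CC[N+:3](=[CH2:6])[O-:1].C[C:5](C)=[CH:7]C(=O)C(F)(F)F`

Start with the bonds you have to make, C6-C7 and O1-C5, and keep the reaction in front of you as drawn: `CC[N+:3](=[CH2:6])[O-:1].C[C:5](C)=[CH:7]C(=O)C(F)(F)F>>CC[N:3]1[CH2:6][C@@H:7](C(=O)C(F)(F)F)[C:5](C)(C)[O:1]1`. Those two bonds form, and nothing has to be cut outright. Two drawn double bonds change: C6-N3 drops to a single bond, and C7-C5 drops to a single bond. The step drawn here, read from left to right, is a 1,3-dipolar cycloaddition of a nitrone to an alkene.

Now read the partners atom by atom. In the nitrone `[CH2:6]=[N+:3]([O-:1])CC` you find an ethyl group on N3, which carries the formal positive charge, while O1 carries the formal negative charge and C6 is a methylene end. In the alkene `C[C:5](C)=[CH:7]C(=O)C(F)(F)F`, C5 bears two methyl groups, and C7 bears one hydrogen and the trifluoroacetyl group. Trace the labels across the arrow. In the drawn product O1 is bonded to C5, the carbon with the two methyl groups, and C6 is bonded to C7, the carbon with the trifluoroacetyl group. The ring as drawn has five atoms, running N3, C6, C7, C5, O1 and back to N3. The ethyl group stays on N3, and the trifluoroacetyl group stays on C7, outside the ring. The path you are about to walk runs through an exo transition state, with the trifluoroacetyl carbonyl group s-cis to the reacting double bond beside it.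

Here are the conventions for what comes next. The level is B3LYP-D3(BJ)/def2-SVP in the gas phase, the energies are given in electronic energy and a barrier is counted from the complex of the two partners, unless something else is named. Also, by bond order is meant the Wiberg bond order in the IAO basis, by charge the IAO charge. The path has a single stage.

Where on the way does that transition state lie? 56% of the stretch of the path in which the bonds change lies before the transition state. Look there at the two new bonds, C6-C7 and O1-C5: at 56% of the stretch of the path in which the bonds change, the electronic energy at B3LYP-D3(BJ)/def2-SVP in the gas phase is 12.3 kcal/mol above the complex of the two partners, with C6-C7 at 2.26 Å (bond order 0.32), O1-C5 at 1.91 Å (0.46).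

How high is that climb, then? The calculation gives a barrier of 12.3 kcal/mol at B3LYP-D3(BJ)/def2-SVP in the gas phase, in electronic energy, above the complex of the two partners. Beside it stands a barrier of 13.2 kcal/mol at ωB97M-V/def2-TZVP//B3LYP-D3(BJ)/def2-SVP in the gas phase, in electronic energy, above the complex of the two partners.

How far have the bonds come at the transition state? Judged by how far the bond changes have come at the transition state, 42% on average (under 40% early, over 60% late), the transition state is central; the per cent of the stretch says where it lies on the way, which is another measure.

Now keep your eye on C6-C7 and O1-C5 again: at 99% of the stretch of the path in which the bonds change, the electronic energy at B3LYP-D3(BJ)/def2-SVP in the gas phase is 10.0 kcal/mol below the complex of the two partners, with C6-C7 at 1.61 Å (bond order 0.89), O1-C5 at 1.49 Å (0.88). The path goes on beyond the point at 99% of that stretch: the energy there is still 6.1 kcal/mol above the minimum at the product end of the path. The step has a reaction energy of -16.1 kcal/mol at B3LYP-D3(BJ)/def2-SVP in the gas phase, in electronic energy, between the minima at the two ends of the path.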